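`O=[N+]([O-])c1ccc(-c2cc[c:6](-[c:5]3[n:4][o:8][c:1](=O)[o:7]3)o2)cc1`

Notes to self on this one. Start with the ring: five atoms, C1, O7, C5, N4 and O8, closed into a dioxazolone. C1 carries the carbonyl oxygen outside the ring, between O7 and O8. C5 sits between O7 and N4 and carries the furan through C6, a ring carbon next to the furan oxygen. The other carbon next to that oxygen bears a para-nitrophenyl group. N4 has no substituent, and it is bonded to O8 inside the ring. The step as drawn: `O=[N+]([O-])c1ccc(-c2cc[c:6](-[c:5]3[n:4][o:8][c:1](=O)[o:7]3)o2)cc1>>O=[C:1]=[O:8].O=[N+]([O-])c1ccc(-c2cc[c:6]([N:4]=[C:5]=[O:7])o2)cc1`.

The step drawn here, read from left to right, is a loss of carbon dioxide from a dioxazolone to an isocyanate (the Lossen type).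

Reading the two sides against each other: C6-N4 forms, while C6-C5, N4-O8 and C1-O7 break. The furan carbon C6 moves from C5 onto N4. C1 leaves with O8 and its carbonyl oxygen as carbon dioxide, and O8-C1 rises to a double bond. C5 keeps N4 and O7, and C5-O7 rises to a double bond. One saddle point carries all of this.

How high is that saddle point, and how far does its height differ from one level to the next? What about the energy of the whole step? For the energies, here the level is B3LYP-D3(BJ)/def2-SVP in the gas phase, energies are told in electronic energy and a barrier is measured from the reactant at its lowest located minimum, save where something else is named. The saddle point and the minima on both sides were optimised at B3LYP-D3(BJ)/def2-SVP, and the two other levels are single points on those geometries.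

Shifts come next. Swap the basis set alone: in electronic energy in the gas phase, the change from B3LYP-D3(BJ)/def2-SVP to B3LYP-D3(BJ)/6-31G(d)//B3LYP-D3(BJ)/def2-SVP lowers the barrier, counted from the reactant at its lowest located minimum, by 1.2 kcal/mol. Now keep the basis set and swap the functional: in electronic energy in the gas phase, the change from B3LYP-D3(BJ)/def2-SVP to ωB97X-D/def2-SVP//B3LYP-D3(BJ)/def2-SVP raises the barrier, counted from the reactant at its lowest located minimum, by 7.5 kcal/mol.

Now the barriers themselves, in the same order. The starting point is the level of the geometries, with a 40.2 kcal/mol barrier at B3LYP-D3(BJ)/def2-SVP in the gas phase, in electronic energy, above the reactant at its lowest located minimum. On those same geometries, the other basis set gives a 39.0 kcal/mol barrier at B3LYP-D3(BJ)/6-31G(d)//B3LYP-D3(BJ)/def2-SVP in the gas phase, in electronic energy, above the reactant at its lowest located minimum. On those same geometries, the other functional gives a 47.7 kcal/mol barrier at ωB97X-D/def2-SVP//B3LYP-D3(BJ)/def2-SVP in the gas phase, in electronic energy, above the reactant at its lowest located minimum.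

Last, the two ends of the step: the dioxazolone on one side, the isocyanate and carbon dioxide apart from each other on the other. The level of the geometries gives a -44.1 kcal/mol reaction energy at B3LYP-D3(BJ)/def2-SVP in the gas phase, in electronic energy, between the separate, relaxed molecules of the two sides. With the other basis set, on those same geometries, comes a -38.7 kcal/mol reaction energy at B3LYP-D3(BJ)/6-31G(d)//B3LYP-D3(BJ)/def2-SVP in the gas phase, in electronic energy, between the separate, relaxed molecules of the two sides. With the other functional, on those same geometries, comes a -43.1 kcal/mol reaction energy at ωB97X-D/def2-SVP//B3LYP-D3(BJ)/def2-SVP in the gas phase, in electronic energy, between the separate, relaxed molecules of the two sides.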